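How high is the climb for a single carbon atom to take both ends of a silicon-hydrogen bond onto itself?

The step as drawn is `Fc1cc(F)cc(C[C:6][F:3])c1.C1CC1[SiH3:1]>>Fc1cc(F)cc(C[C@H:6]([F:3])[SiH2:1]C2CC2)c1`.

As drawn, from left to right, this step is an insertion of a singlet carbene into the Si-H bond of a hydrosilane.

Who brings what to this encounter? Partner A is `[F:3][C:6]Cc1cc(F)cc(F)c1`, which bears F3 and C6, and partner B is `[SiH3:1]C1CC1`, which bears Si1 and H1. In partner A, C6 has just two neighbours: F3 and a methylene group that leads on to the fluorinated benzene ring. In partner B, Si1 carries the cyclopropyl group and three hydrogens, H1 among them.

Which bonds have to change? C6-Si1 forms, C6-H1 forms, and Si1-H1 breaks. In the product, C6 bears F3, Si1, the former H1 and the methylene group, while Si1 keeps its cyclopropyl group and two hydrogens.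

Which pairing of frontier orbitals is the closer one? For these two molecules, the gap from the HOMO of partner A to the LUMO of partner B at B3LYP-D3(BJ)/def2-SVP, 7.8 eV, is larger than the gap from the HOMO of partner B to the LUMO of partner A at B3LYP-D3(BJ)/def2-SVP, 5.6 eV.

What do the three bonds look like at the saddle point? The path begins with Si1-H1 at 1.49 Å at the reactant end of the path, and the optimised saddle point has lengths of 2.58 Å for C6-Si1 and 1.97 Å for C6-H1 and 1.52 Å for Si1-H1 at the transition state. At the far end of the path stand C6-Si1 at 1.92 Å at the product end of the path and C6-H1 at 1.11 Å.

The lengths can now be set beside the electronic structure. By bond order is meant the Wiberg bond order in the IAO basis, by charge the IAO charge, at B3LYP-D3(BJ)/def2-SVP. How far has each bond come? C6-Si1 has covered 21% of the way to its product bond order at the transition state, and C6-H1 has covered 15% of the way to its product bond order. For the bond that breaks, Si1-H1 has covered 15% of the way to its product bond order. Comparing the hydrogen's two bonds, at the transition state, Si1-H1 and C6-H1 are about equally far along.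

Where does the saddle point lie between the two ends? On average the three forming and breaking bonds stand at 17% of their change in bond order at the transition state, and the transition state is early.

What happens to the charge on the carbon? The calculation has a charge of 0.14 e on C6 at the reactant end of the path and a charge of 0.11 e on C6 at the transition state.

Which motion carries the system across? The saddle point has a single imaginary frequency of 131i cm-1. Of the stretching of the three forming and breaking bonds in the imaginary mode, C6-Si1 makes up 54%, and of the stretching of the three forming and breaking bonds in the imaginary mode, Si1-H1 makes up 1%.

Now for the question at the start. Unless something else is named, an energy here is an enthalpy at ωB97M-V/def2-TZVP on geometries from B3LYP-D3(BJ)/def2-SVP in the gas phase and a barrier is counted from the complex of the two partners. For this step the calculation gives a barrier of 1.3 kcal/mol in enthalpy above the complex of the two partners at ωB97M-V/def2-TZVP//B3LYP-D3(BJ)/def2-SVP in the gas phase.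

Where does the step end? Beyond the saddle point, the path arrives at the product with a reaction energy that comes to -73.4 kcal/mol in enthalpy between the minima at the two ends of the path at ωB97M-V/def2-TZVP//B3LYP-D3(BJ)/def2-SVP in the gas phase.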